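Take the step as drawn: `[RhH2+:3]<-1<-2(<-[P:5](c3ccccc3)(c3ccccc3)CCC[P:2]2(c2ccccc2)c2ccccc2)(<-[OH]C)<-[CH2:1]=[CH:6]1Cc1c2cc(O)ccc2nn1-c1ccc(cc1)O>>[RhH+:3]<-1(<-[OH]C)([C@@H:6](Cc2n(-c3ccc(cc3)O)nc3c2cc(cc3)O)[CH3:1])<-[P:2](c2ccccc2)(CCC[P:5]1(c1ccccc1)c1ccccc1)c1ccccc1`
Walk in from the far end, at the hydroxyl on the phenyl ring. That ring is bonded to a nitrogen of a five-membered ring holding two adjacent nitrogens. The five-membered ring is fused to a benzene ring bearing a second hydroxyl, and its carbon beside the substituted nitrogen carries a methylene. The methylene leads you to C6, and C6 is joined to the end carbon C1 in the alkene that sits on Rh3. An arrow in the drawing marks a ligand atom that lends electrons to the metal, and arrows from neighbouring carbons stand together for one side-on hold. What sits on the metal? In the starting complex Rh3 carries bis(diphenylphosphino)propane and methanol. Rh3 also holds the alkene, H3 and one further hydrogen. At the start the alkene is already lined up with the bond from Rh3 to H3. What happens here is a hydride shift from a cationic rhodium dihydride to the end carbon of a bound alkene. C1-H3 forms, and Rh3-H3 and Rh3-C1 pass into an agostic contact. At the end H3 and C1 are held by Rh3 in an agostic contact, which the drawing omits. The energies and geometries were obtained with a neural network potential named OrbMol v2. The system is a cation with one charge, taken without a counterion.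

A forecaster reasoned first, given the drawing, the type of step and a note on the start, and no number. The forecaster took the metal for a cationic, electron-poor centre holding a polarised alkene mainly through its donation, and saw H3 as strongly hydridic and already in line, which promised an easy transfer through a compact four-centred saddle point. C6 was to stay on the metal as a secondary alkyl carrying the heteroaryl-methyl arm, and the forecaster judged that the phenyl rings of the wide-bite diphosphine crowded that carbon and added a little to the barrier. The trade of a metal-hydrogen bond and the pi bond for a strong carbon-hydrogen bond and a metal-carbon bond looked clearly downhill. Yet the forecaster saw the end as an unsaturated species, only partly repaired by an agostic contact, and counted secondary alkyl strain against the gain. The saddle point was placed early to mid-way, with the metal still holding H3 in an agostic-like way.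

OrbMol v2 aims to copy ωB97M-V/def2-TZVPD, and a small network trained at that level on like steps corrected the electronic energies. Zero-point energy is left out of the electronic energies, and a hydrogen moves in this step. Gas-phase electronic energy is meant, counted from the first minimum. The step takes a climb of 2.6 kcal/mol to the saddle point. One starting conformer lies behind the barrier. For the barrier the forecast was 8.0 kcal/mol, 5.4 kcal/mol too high. The step ends 2.8 kcal/mol below its start, which leaves a return barrier of 5.4 kcal/mol. The guess of -7.0 kcal/mol for end minus start lay 4.2 kcal/mol too low. In one direction, forward or back, the barrier lies near the method's error.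

Now follow the atoms yourself: where does H3 go? Before the step Rh3-H3 is 1.56 Å, at the transition state 1.61 Å, after the step 1.85 Å. The forecast of 1.68 Å for Rh3-H3 in the transition state ended up 0.07 Å too long. C1-H3 is 1.18 Å after the step. The saddle-point length of C1-H3 is left out, as the method fixes it less well. And the alkene carbons? Before the step Rh3-C1 is 2.29 Å, at the saddle point 2.25 Å, after the step 2.32 Å. Rh3-C6 is 2.16 Å at the saddle point and 2.07 Å after the step. Before the step C6-C1 is 1.37 Å, at the transition state 1.41 Å, after the step 1.49 Å. What do the two phosphorus atoms do? Rh3-P2 passes from 2.40 Å before the step to 2.34 Å at the saddle and to 2.24 Å after the step. Rh3-P5 is 2.28 Å before the step, 2.31 Å in the transition state and 2.36 Å after the step. Forms with the ligands rearranged were not computed. This is a single step of the cycle, from a complex taken as already formed.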